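`COc1cccc([C:5]2=[CH:4][CH:3]=[CH:9][C@H:7]2[SiH3:1])c1`

This case is a ring of five carbon atoms with two substituents on neighbouring ring atoms. C7 is the one saturated ring atom, and it bears a hydrogen and the silyl group. Next to it stands C5, which bears a phenyl ring and is double-bonded to C4. That phenyl ring carries a methoxy group meta to its link with C5. The other ring double bond joins C3 and C9, and C9 is the second ring neighbour of C7.

The whole change is `COc1cccc([C:5]2=[CH:4][CH:3]=[CH:9][C@H:7]2[SiH3:1])c1>>COc1cccc([C:5]2=[CH:7][C@H:9]([SiH3:1])[CH:3]=[CH:4]2)c1`. As drawn, from left to right, this step is a [1,5]-sigmatropic shift of a silyl group around a cyclopentadiene ring.

The two structures establish which bonds differ. Si1-C9 forms and Si1-C7 breaks. In the ring, C7-C5 and C3-C4 rise to double bonds, while C9-C3 and C4-C5 drop to single bonds. C9 becomes the saturated ring atom and bears the silyl group, and C7 keeps its hydrogen. The phenyl ring stays on C5, now beside the new double bond to C7. The ring keeps its five atoms on both sides of the arrow.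

What the drawing establishes ends with this connectivity. The heights along the path and the place of the transition state have to come from the calculation. Unless something else is named, an energy here is an electronic energy at B3LYP-D3(BJ)/def2-SVP in the gas phase, and a barrier is counted from the minimum at the reactant end of the path. The bond orders are of Wiberg's kind, in the IAO basis and the charges are IAO charges.

The atoms to follow along the path are Si1, C7 and C9. At 3% of the stretch of the path in which the bonds change the electronic energy at B3LYP-D3(BJ)/def2-SVP in the gas phase is 3.8 kcal/mol above the minimum at the reactant end of the path, with Si1-C9 at 2.53 Å (bond order 0.08), Si1-C7 at 1.95 Å (0.78).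

Where does the transition state lie on this path? The transition state comes at 45% of the stretch of the path in which the bonds change.

How high does it stand? The climb comes out as a 14.8 kcal/mol barrier in electronic energy above the minimum at the reactant end of the path at B3LYP-D3(BJ)/def2-SVP in the gas phase. Beside it stands a 12.7 kcal/mol barrier in electronic energy above the minimum at the reactant end of the path at ωB97M-V/def2-TZVP//B3LYP-D3(BJ)/def2-SVP in the gas phase.

How far have the changes in the bonds come at that point? Judged by how far the bond changes have come at the transition state, 52% on average (under 40% early, over 60% late), the transition state is central; the per cent of the stretch says where it lies on the way, which is another measure. The path has a single stage.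

Si1-C9 and Si1-C7 are again the bonds to look at. At 50% of the stretch of the path in which the bonds change the electronic energy at B3LYP-D3(BJ)/def2-SVP in the gas phase is 14.3 kcal/mol above the minimum at the reactant end of the path, with Si1-C9 at 2.08 Å (bond order 0.54), Si1-C7 at 2.21 Å (0.32).

The point at 50% of that stretch is not the path's end: its energy stands 12.4 kcal/mol above the minimum at the product end of the path. The step carries a reaction energy of 1.9 kcal/mol in electronic energy between the minima at the two ends of the path at B3LYP-D3(BJ)/def2-SVP in the gas phase.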